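`CN[C:1](=O)[CH2:2][C:5](=[O:7])[NH:8]N`

Let us start with the ring in which the bonds change: at the saddle point the reacting atoms C1, C2, C5 and N8 form a ring of four atoms. We draw the reactant `CN[C:1](=O)[CH2:2][C:5](=[O:7])[NH:8]N` on the board and trace it. C1 is the carbonyl carbon of the methylamide end, C2 is the methylene group between the two carbonyl groups, C5 is the carbonyl carbon of the hydrazide end, and N8 is the nitrogen on C5 that carries the terminal amino group.

Now we read the products. In `CN[C:1](=O)[NH:8]N` the nitrogen N8 sits on C1, so N8-C1 forms. C2 has left C1, so C2-C1 breaks. N8 has left C5, so N8-C5 breaks. What remains of the hydrazide end is `[O:7]=[C:5]=[CH2:2]`, in which C2-C5 rises to a double bond. In effect, N8 and its amino group change places with the methylene carbon at C1, and a fragment of two carbons and one oxygen departs.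

The geometries, the saddle point and the minima on either side of it, were optimised at B3LYP-D3(BJ)/def2-SVP in the gas phase; the remaining levels are single points on those structures. Two questions are open. How high is the climb to a four-membered ring like this one? And how much does that number move when we change the level?

Before any energy goes on the board we fix our convention: what follows is electronic energy at B3LYP-D3(BJ)/def2-SVP in the gas phase wherever nothing else is named, with each barrier counted from the minimum at the reactant end of the path.

For the climb, with the saddle point and the minima on both sides kept as optimised at B3LYP-D3(BJ)/def2-SVP, the barrier in electronic energy above the minimum at the reactant end of the path in the gas phase comes to 73.1 kcal/mol at B3LYP/def2-SVP, 71.2 kcal/mol at M06-2X/def2-TZVP, 71.5 kcal/mol at ωB97M-V/def2-TZVP and 70.8 kcal/mol at B3LYP-D3(BJ)/def2-SVP.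

Next we take the energy between the two ends of the path. At the geometry's own level the calculation gives a reaction energy of 30.1 kcal/mol in electronic energy between the minima at the two ends of the path at B3LYP-D3(BJ)/def2-SVP in the gas phase. Taking away the dispersion term, we get a reaction energy of 30.5 kcal/mol in electronic energy between the minima at the two ends of the path at B3LYP/def2-SVP//B3LYP-D3(BJ)/def2-SVP in the gas phase. The second functional gives a reaction energy of 27.0 kcal/mol in electronic energy between the minima at the two ends of the path at M06-2X/def2-TZVP//B3LYP-D3(BJ)/def2-SVP in the gas phase. The third gives a reaction energy of 28.3 kcal/mol in electronic energy between the minima at the two ends of the path at ωB97M-V/def2-TZVP//B3LYP-D3(BJ)/def2-SVP in the gas phase.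

Then come the shifts of the barrier, in the same order of levels. To begin, going from B3LYP-D3(BJ)/def2-SVP to B3LYP/def2-SVP//B3LYP-D3(BJ)/def2-SVP, in electronic energy in the gas phase, raises the barrier, counted from the minimum at the reactant end of the path, by 2.2 kcal/mol. Next, going from B3LYP-D3(BJ)/def2-SVP to M06-2X/def2-TZVP//B3LYP-D3(BJ)/def2-SVP, in electronic energy in the gas phase, moves the barrier, counted from the minimum at the reactant end of the path, by 0.4 kcal/mol, which counts as about the same. Finally, going from B3LYP-D3(BJ)/def2-SVP to ωB97M-V/def2-TZVP//B3LYP-D3(BJ)/def2-SVP, in electronic energy in the gas phase, moves the barrier, counted from the minimum at the reactant end of the path, by 0.7 kcal/mol, which counts as about the same.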